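The forecaster reasoned from `C[C:6]1(C)[C:9](=O)[CH:3]=[C:1]1c1ccncc1>>C[C:6](C)=[C:1](c1ccncc1)[CH:3]=[C:9]=O` that the ketene on the right would be a rather high-energy group. As drawn, from left to right, this step is an electrocyclic ring opening of a cyclobutenone to a vinylketene.

Let us read the drawing together before we go on. The four-membered ring holds the carbonyl carbon C9, the carbon C6 with its two methyl groups, and the ring double bond between C3 and C1. C1 carries the pyridyl group. As drawn, C9-C6 breaks, C1-C6 rises to a double bond, C9-C3 rises to a double bond and C3-C1 drops to a single bond.

Now we follow the forecaster along the board. The forecaster argued that opening the four-membered ring should push the step along and that C6 should gain by becoming an alkene carbon. It reasoned that the ketene should keep the reaction from being strongly downhill. The forecaster mistakenly thought that the transition state should also have to pay for partial loss of the carbonyl pi bond before the cumulated one replaces it; in fact the carbonyl double bond is kept in the ketene, and it is C3-C1 that loses its pi bond. The pyridyl group should conjugate with the developing system and should lower the barrier a little. The forecaster judged that the barrier would come from the balance of these terms. The forecaster pictured C9-C6 at the saddle point as stretched beyond a normal single bond and still short of broken. It reasoned that the new pi bonds should be only partly formed at that point. The forecaster concluded that the transition state should lie central on the path, since the reaction should be close to thermoneutral and the bond about midway between intact and broken.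

With that on the board, we turn to the calculation. What happens to the bond that breaks? The optimised reactant has a C9-C6 distance of 1.57 Å at the reactant end of the path, and the saddle point shows a C9-C6 distance of 2.10 Å at the transition state. The forecast of 2.10 Å for C9-C6 came out exactly right, which counts as a hit.

How high is the climb to that saddle point? The level is ωB97M-V/def2-TZVP//B3LYP-D3(BJ)/def2-SVP in the gas phase and the energies are given in electronic energy with zero-point energy, unless something else is named; a barrier is counted from the minimum at the reactant end of the path. For this step the calculation gives a barrier in electronic energy with zero-point energy above the minimum at the reactant end of the path at ωB97M-V/def2-TZVP//B3LYP-D3(BJ)/def2-SVP in the gas phase that comes to 29.3 kcal/mol. The blind forecast of 26.0 kcal/mol for the barrier in electronic energy with zero-point energy above the minimum at the reactant end of the path at ωB97M-V/def2-TZVP//B3LYP-D3(BJ)/def2-SVP in the gas phase came out 3.3 kcal/mol too low. Next comes a reaction energy in electronic energy with zero-point energy between the minima at the two ends of the path at ωB97M-V/def2-TZVP//B3LYP-D3(BJ)/def2-SVP in the gas phase that comes to 1.0 kcal/mol.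

We trace the path from end to end. The path runs in one stage.

What do the bonds look like at the top? The charges are IAO charges and the bond orders are of Wiberg's kind, in the IAO basis, at B3LYP-D3(BJ)/def2-SVP. The bond that breaks has a bond order of 0.39 for C9-C6 at the transition state. The other three bonds on our list carry a bond order of 1.36 for C9-C3, a bond order of 1.27 for C1-C6 and a bond order of 1.33 for C3-C1.

We also look at the two ends of the breaking bond. One end goes from a charge of 0.37 e on C9 at the reactant end of the path to a charge of 0.39 e on C9 at the transition state. The other end goes from a charge of 0.00 e on C6 at the reactant end of the path to a charge of -0.03 e on C6 at the transition state.

C9-C6 has covered 59% of the way to its product bond order. As for where the saddle point lies, the blind forecast that the transition state would be central holds: the saddle point is central.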